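Notes to self, structures before anything else: `COC(=O)[N-:4][N+:9](C)=[CH2:2].N#CC[CH:6]=[CH2:8]>>COC(=O)[N:4]1[N:9](C)[CH2:2][CH2:8][C@@H:6]1CC#N`. As drawn, from left to right, this step is a 1,3-dipolar cycloaddition of an azomethine imine to an alkene. Start with what sits at the reacting atoms. On the left, N4 carries the formal negative charge and a methoxycarbonyl group, an ester group on nitrogen. Its neighbour N9 carries the formal positive charge and a methyl group, and N9 is double-bonded to C2, a methylene end. The partner is a nitrile with an alkene at the far end of its chain: C8 is the methylene end of that alkene, and C6, the other alkene carbon, has one hydrogen and a cyanomethyl group. On the right stands one neutral molecule with no formal charges. Its ring has five atoms, two adjacent nitrogens and three carbons in a row. Two bonds form: C2-C8 joins the two methylene ends, and N4-C6 joins the anionic nitrogen to the substituted alkene carbon. C2-N9 drops to a single bond, and C8-C6 drops to a single bond. In the product, C6 is a stereocentre drawn with one defined configuration, bonded to N4, C8, the cyanomethyl group and a hydrogen. All energies are electronic energies in the gas phase; a reaction energy is the difference between the separate, relaxed molecules of the two sides; one set of geometries, optimised at B3LYP-D3(BJ)/def2-SVP, serves both levels. At B3LYP-D3(BJ)/def2-SVP this step's reaction energy is -55.2 kcal/mol; at ωB97M-V/def2-TZVP it is -56.6 kcal/mol; the shift is -1.4 kcal/mol. Among the 238 steps counted for this class, the shift has a median of -1.9 kcal/mol, eight of ten from -2.9 kcal/mol to -0.7 kcal/mol; this step, one of those counted, lies inside that span. With a further step of this class in hand, its reaction energy at B3LYP-D3(BJ)/def2-SVP less 1.9 kcal/mol stands for the one at ωB97M-V/def2-TZVP, with a margin of 1.2 kcal/mol (how far that span reaches from its median); what the margin covers is the shift's spread among the counted steps, not the error of either level. Applied to this step, the rule turns -55.2 kcal/mol into -57.1 kcal/mol (less 1.9 kcal/mol); the value computed at ωB97M-V/def2-TZVP is -56.6 kcal/mol, 0.5 kcal/mol away, inside the margin.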